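`CC(C)/[CH:7]=[S+:3]/[O-:1].c1csc([CH:6]=[CH2:5])n1>>CC(C)[C@H:7]1[S:3][O:1][CH2:5][C@@H:6]1c1nccs1`

`CC(C)/[CH:7]=[S+:3]/[O-:1].C[CH:6]=[CH2:5]>>CC(C)[C@H:7]1[S:3][O:1][CH2:5][C@@H:6]1C`

As drawn, from left to right, either reaction is a 1,3-dipolar cycloaddition of a sulfine (a thiocarbonyl oxide) to an alkene.

The thiazol-2-yl member and the methyl member share one sulfine and one way of joining up. The sulfine is the same molecule in each: C7 carries an isopropyl group and one hydrogen and is double-bonded to S3, and S3 carries O1, with a positive charge drawn on S3 and a negative charge on O1. Each alkene has a terminal methylene carbon, C5, double-bonded to C6, which carries one hydrogen and the group that differs. Two bonds form in each reaction, C7-C6 and O1-C5, and none breaks. C7-S3 drops to a single bond, and C6-C5 drops to a single bond. The one change between the reactions is the group on C6: in the thiazol-2-yl member it is a thiazole ring of five atoms, joined through the carbon that lies between its sulfur and its nitrogen; in the methyl member it is a methyl group. Either way the group sits directly on a reacting atom, one end of the new C7-C6 bond. Each product is a saturated ring of five atoms, running S3, O1, C5, C6, C7, with no formal charges. The isopropyl group stays on C7, and the varied group stays on C6.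

Each structure is the one optimised in the gas phase, and the solvent model is laid on it by a single point; the two barriers have one kind of zero: the separated molecules; no lower barrier is named where the two lie within 1.0 kcal/mol; all barriers here are electronic energies from one level, B3LYP-D3(BJ)/def2-SVP.

The thiazol-2-yl member's barrier stands at 5.6 kcal/mol and the methyl member's at 11.6 kcal/mol in the gas phase: the two lie 6.0 kcal/mol apart, and the thiazol-2-yl member has the lower barrier.

In a conductor-like polarizable continuum model of acetonitrile the calculation gives 9.0 kcal/mol for the thiazol-2-yl member and 13.4 kcal/mol for the methyl member: the two lie 4.4 kcal/mol apart, and the thiazol-2-yl member has the lower barrier.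

The change from the gas phase to the conductor-like model of acetonitrile moves the thiazol-2-yl member's barrier by +3.4 kcal/mol and the methyl member's by +1.8 kcal/mol: the gap (the methyl member's barrier less the thiazol-2-yl member's) goes from +6.0 kcal/mol to +4.4 kcal/mol and so moves by 1.6 kcal/mol.

Over 436 counted pairs, made of 356 reactions of this class, the median size of a barrier's move is 2.2 kcal/mol, that of a gap's move 0.7 kcal/mol; 1.1 kcal/mol or less holds for eight of ten gaps; 297 of the pairs have a gap that is called in the gas phase: in the conductor-like model of acetonitrile the order is kept in 252 of these, turned round in none and too close to call in 45; this pair is among those counted.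

If a further pair of this class is in question, the estimate of the gap in the conductor-like model of acetonitrile is the gap in the gas phase, to within 1.1 kcal/mol in eight cases of ten; the barriers themselves move at least twice as far: 2.2 kcal/mol in the median against 0.7 kcal/mol; how true the continuum model is lies outside these numbers.

Worked on this pair: a move of 1.6 kcal/mol, beyond the 1.1 kcal/mol that eight of ten keep; and the order stands: the lower barrier is the thiazol-2-yl member's in the gas phase and in the conductor-like model of acetonitrile.

How often such an estimate holds was counted on some computed cases of the class; for further cases it may hold less often.

The members are compared by their exo transition states, and the endo ones are left out. Oxidised sulfur needs a larger basis than def2-SVP. The gas-phase barriers are better taken from ωB97M-V/def2-TZVP, which on the same geometries gives 17.9 kcal/mol for the thiazol-2-yl member and 22.5 kcal/mol for the methyl member.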